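Notes to self, reading the groups off the drawing of `C[c:7]1[n:4][n:6][cH:3][n:11][n:8]1.COC(=O)[C:9](OC(C)=O)=[CH2:5]>>COC(=O)[C@:9]1(OC(C)=O)[C@@:7]2(C)[N:4]=[N:6][C@H:3]([N:11]=[N:8]2)[CH2:5]1`.

The ring of `C[c:7]1[n:4][n:6][cH:3][n:11][n:8]1` is six-membered. C7 carries a methyl group and has N4 and N8 as neighbours, while C3 carries only hydrogen and has N6 and N11 as neighbours. In `[CH2:5]=[C:9](OC(C)=O)C(=O)OC`, C9 bears both an acetoxy group and a methyl ester, and C5 is a bare methylene end. The step drawn here, read from left to right, is a Diels-Alder reaction of an azine with an alkene. Two bonds form, C7-C9 and C3-C5. In the same step C9-C5 drops to a single bond, and N4-N6 and N8-N11 each rise to a double bond.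

From the structures the forecaster reasoned that the acetoxy oxygen would push electron density onto C5 and that the ester would withdraw it from C9. C3 should be the more electrophilic and more accessible ring carbon. The methyl group should make C7 the less accessible one. The forecaster concluded that C3-C5 would change before C7-C9. It expected a single transition state with no intermediate, so a path in one stage. The forecaster judged that the moderately activated alkene and the fully substituted C9 would decide the height of the barrier. A strongly exothermic step should put the transition state before the midpoint. The forecaster reasoned that the lag at C7-C9 would pull it toward the middle, and it concluded that the transition state would be central.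

Time to walk the path. Unless something else is named, an energy here is an electronic energy at B3LYP-D3(BJ)/def2-SVP in the gas phase, and a barrier is counted from the complex of the two partners. By bond order is meant the Wiberg bond order in the IAO basis, by charge the IAO charge.

Bonds to watch from here on: C7-C9 and C3-C5. 1% into the stretch of the path in which the bonds change, the electronic energy at B3LYP-D3(BJ)/def2-SVP in the gas phase stands at 8.8 kcal/mol above the complex of the two partners; C7-C9 is 2.74 Å long (bond order 0.04), C3-C5 is 2.57 Å long (0.06).

Where does the transition state lie? The transition state lies at 50% of the stretch of the path in which the bonds change. The blind forecast that the transition state would be central does not hold: the two forming bonds have made 39% of their change in bond order at the transition state, on average: by that measure (under 40% early, over 60% late) it is early; where it lies on the way, in per cent of the stretch, is another measure.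

The climb to the transition state comes out as a barrier of 22.0 kcal/mol in electronic energy above the complex of the two partners at ωB97M-V/def2-TZVP//B3LYP-D3(BJ)/def2-SVP in the gas phase. Beside it stands a barrier of 20.0 kcal/mol in electronic energy above the complex of the two partners at B3LYP-D3(BJ)/def2-SVP in the gas phase. The blind forecast of 17.0 kcal/mol for the barrier in electronic energy above the complex of the two partners at B3LYP-D3(BJ)/def2-SVP in the gas phase was 3.0 kcal/mol too low.

Do C3-C5 and C7-C9 change together or one after the other? The blind forecast that C3-C5 would change before C7-C9 along the path has the numbers leaning in its favour: they put C3-C5 ahead, though not by enough on every measure for a firm call. The forecast that the path would run in one stage holds: the path runs in one stage.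

Now C7-C9 and C3-C5 again, on the far side of the saddle point. 74% into the stretch of the path in which the bonds change, the electronic energy at B3LYP-D3(BJ)/def2-SVP in the gas phase stands at 11.6 kcal/mol above the complex of the two partners; C7-C9 is 2.09 Å long (bond order 0.55), C3-C5 is 1.69 Å long (0.81).

The point at 74% of that stretch is not the path's end: its energy stands 21.9 kcal/mol above the minimum at the product end of the path. The calculation then gives a reaction energy of -10.3 kcal/mol in electronic energy between the minima at the two ends of the path at B3LYP-D3(BJ)/def2-SVP in the gas phase. For steps of this kind the more reliable ωB97M-V/def2-TZVP puts the reaction energy about 6 kcal/mol lower than B3LYP-D3(BJ)/def2-SVP does, which would make it about -16 kcal/mol for this step.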